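The question is how high the barrier is for the step that joins `[CH2:1]=[NH:8]` and `C[NH:5][CH:6]1C[C:7]1=O` into `C/N=C/CC(=O)CN`, and how far that number differs from level to level while the structures stay fixed.

The ring in which the bonds change has six atoms at the saddle point: C1, C7, C6, N5, H5 and N8, in that sequence around it. On this ring two bonds form, C1-C7 and N8-H5, and two bonds break, C7-C6 and N5-H5. C6-N5 rises to a double bond, and C1-N8 drops to a single bond. The drawn structures show what this means for each partner. In `C[NH:5][CH:6]1C[C:7]1=O`, C6 and C7 share a three-membered ring with a methylene carbon, C7 carries the carbonyl oxygen, and N5 on C6 carries a methyl group and H5. Breaking C7-C6 opens that ring, and the methylene carbon stays bonded to both C6 and C7 in the product. H5 passes from N5 to N8, and C1 ends up on C7.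

The saddle point and the minima on both sides were optimised at B3LYP-D3(BJ)/def2-SVP in the gas phase. Every other level is a single point on those geometries. How high is the barrier at the geometry's own level, what do the other levels give, and which way does each shift run?

For the energies, unless something else is named, an energy here is an electronic energy at B3LYP-D3(BJ)/def2-SVP in the gas phase, and a barrier is counted from the separated molecules. The optimisation level itself gives a barrier in electronic energy above the separated molecules at B3LYP-D3(BJ)/def2-SVP in the gas phase that comes to 20.4 kcal/mol.

A single point at B3LYP/def2-SVP, on the basis set of the optimisation, arrives at a barrier in electronic energy above the separated molecules at B3LYP/def2-SVP//B3LYP-D3(BJ)/def2-SVP in the gas phase that comes to 26.1 kcal/mol. In electronic energy in the gas phase, the change from B3LYP-D3(BJ)/def2-SVP to B3LYP/def2-SVP//B3LYP-D3(BJ)/def2-SVP raises the barrier, counted from the separated molecules, by 5.7 kcal/mol.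

The remaining two levels share another basis set. Taking M06-2X/def2-TZVP next, the computed result is a barrier in electronic energy above the separated molecules at M06-2X/def2-TZVP//B3LYP-D3(BJ)/def2-SVP in the gas phase that comes to 30.3 kcal/mol. In electronic energy in the gas phase, the change from B3LYP-D3(BJ)/def2-SVP to M06-2X/def2-TZVP//B3LYP-D3(BJ)/def2-SVP raises the barrier, counted from the separated molecules, by 9.9 kcal/mol.

The last single point, at ωB97M-V/def2-TZVP, yields a barrier in electronic energy above the separated molecules at ωB97M-V/def2-TZVP//B3LYP-D3(BJ)/def2-SVP in the gas phase that comes to 31.7 kcal/mol. In electronic energy in the gas phase, the change from B3LYP-D3(BJ)/def2-SVP to ωB97M-V/def2-TZVP//B3LYP-D3(BJ)/def2-SVP raises the barrier, counted from the separated molecules, by 11.3 kcal/mol.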